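Student: When people quote the barrier of this step, which number do they mean?

Tutor: Start with the drawing: `C=C[C:9]#[N+:3][O-:6].C[C:5](C1CC1)=[S:1]>>C=C[C:9]1=[N:3][O:6][C@@:5](C)(C2CC2)[S:1]1`. On the left, C9 carries a vinyl group and is triple-bonded to N3, which bears a formal positive charge. N3 in turn holds O6, which bears a formal negative charge. In the partner, C5 is doubly bonded to S1 and also carries a methyl group and a cyclopropyl group. The substituents therefore sit on C9 and C5, while N3, O6 and S1 carry none. Across the arrow, two bonds form, C9-S1 and O6-C5, while C9-N3 drops to a double bond and S1-C5 drops to a single bond. The product has a new ring of five atoms: C9, N3, O6, C5 and S1.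

The step drawn here, read from left to right, is a 1,3-dipolar cycloaddition of a nitrile oxide to a thiocarbonyl group.

So what is open? How high is the saddle point between these two ends? How does that height shift from one kind of energy to the next? And where does the step lead? Each barrier below belongs to one and the same saddle point, and each is correct once its kind of energy is named.

Let me fix the ground rules: unless something else is named, an energy here is an electronic energy at ωB97M-V/def2-TZVP on geometries from B3LYP-D3(BJ)/def2-SVP in the gas phase, and a barrier is counted from the separated molecules. On those terms, the step has a 4.6 kcal/mol barrier in electronic energy above the separated molecules at ωB97M-V/def2-TZVP//B3LYP-D3(BJ)/def2-SVP in the gas phase.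

Now we walk through the kinds of energy. Zero-point energy comes next, and with it the step has a 5.2 kcal/mol barrier in electronic energy with zero-point energy above the separated molecules at ωB97M-V/def2-TZVP//B3LYP-D3(BJ)/def2-SVP in the gas phase. Enthalpy is the following kind, and here the calculation places a 4.8 kcal/mol barrier in enthalpy above the separated molecules at ωB97M-V/def2-TZVP//B3LYP-D3(BJ)/def2-SVP in the gas phase. Then comes free energy, where the harmonic treatment gives the step a 17.8 kcal/mol barrier in free energy (harmonic, 1 atm) above the separated molecules at ωB97M-V/def2-TZVP//B3LYP-D3(BJ)/def2-SVP in the gas phase.

The low vibrations can be handled another way. The treatment after Grimme gives each vibration an entropy between that of a harmonic oscillator and that of a free rotor, closer to the rotor the softer the vibration, while zero-point energy and enthalpy stay harmonic. With this treatment, the step has an 18.3 kcal/mol barrier in free energy (low modes after Grimme, 1 atm) above the separated molecules at ωB97M-V/def2-TZVP//B3LYP-D3(BJ)/def2-SVP in the gas phase.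

The standard state is the last choice to vary. The harmonic treatment then gives a 15.9 kcal/mol barrier in free energy (harmonic, 1 M) above the separated molecules at ωB97M-V/def2-TZVP//B3LYP-D3(BJ)/def2-SVP in the gas phase. With the low modes after Grimme, the calculation arrives at a 16.5 kcal/mol barrier in free energy (low modes after Grimme, 1 M) above the separated molecules at ωB97M-V/def2-TZVP//B3LYP-D3(BJ)/def2-SVP in the gas phase.

That leaves the end of the path, the ring itself. The step has a -28.7 kcal/mol reaction energy in electronic energy between the minima at the two ends of the path at B3LYP-D3(BJ)/def2-SVP in the gas phase. It also has a -38.8 kcal/mol reaction energy in electronic energy between the minima at the two ends of the path at ωB97M-V/def2-TZVP//B3LYP-D3(BJ)/def2-SVP in the gas phase.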